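`CCOC(=O)[C:2]#[N+:4][O-:7].CS[CH:6]=[CH2:1]`

Notes to self on what "the barrier" means for this cycloaddition. The ring in which the bonds change has five atoms: C2, N4 and O7 from `CCOC(=O)[C:2]#[N+:4][O-:7]`, C6 and C1 from `CS[CH:6]=[CH2:1]`. C2-C6 forms and O7-C1 forms, which closes the ring of `CCOC(=O)[C:2]1=[N:4][O:7][CH2:1][C@H:6]1SC`. C2-N4 drops to a double bond, and C6-C1 drops to a single bond. The ester group stays on C2 and the methylthio group stays on C6, next to each other in the product.

Questions for later: how high is the saddle point, and how does that figure depend on the kind of energy quoted and on the level used?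

Convention before anything else: what follows is electronic energy at ωB97M-V/def2-TZVP on geometries from B3LYP-D3(BJ)/def2-SVP in the gas phase wherever nothing else is named, with each barrier counted from the separated molecules. On that footing the saddle point has a barrier of 13.0 kcal/mol in electronic energy above the separated molecules at ωB97M-V/def2-TZVP//B3LYP-D3(BJ)/def2-SVP in the gas phase.

Now the kinds of energy, one after another. Zero-point energy is the vibrational energy that a molecule keeps even in its lowest vibrational state. Adding it leaves a barrier of 13.8 kcal/mol in electronic energy with zero-point energy above the separated molecules at ωB97M-V/def2-TZVP//B3LYP-D3(BJ)/def2-SVP in the gas phase. The thermal terms come next, and going from electronic energy to enthalpy at B3LYP-D3(BJ)/def2-SVP in the gas phase moves the barrier, counted from the separated molecules, by 0.2 kcal/mol, which counts as about the same. Free energy is another matter: going from electronic energy to free energy (harmonic, 1 atm) at B3LYP-D3(BJ)/def2-SVP in the gas phase raises the barrier, counted from the separated molecules, by 14.0 kcal/mol. The same saddle point then carries a barrier of 27.0 kcal/mol in free energy (harmonic, 1 atm) above the separated molecules at ωB97M-V/def2-TZVP//B3LYP-D3(BJ)/def2-SVP in the gas phase. With the standard state changed, the calculation has a barrier of 25.1 kcal/mol in free energy (harmonic, 1 M) above the separated molecules at ωB97M-V/def2-TZVP//B3LYP-D3(BJ)/def2-SVP in the gas phase.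

Then the level of theory, with the geometries kept as they are. Side by side, the barrier in electronic energy above the separated molecules in the gas phase, always with the saddle point and the minima on both sides as optimised at B3LYP-D3(BJ)/def2-SVP, comes to 7.8 kcal/mol at B3LYP-D3(BJ)/def2-SVP, 11.1 kcal/mol at B3LYP-D3(BJ)/def2-TZVP, 13.1 kcal/mol at M06-2X/6-311+G(d,p), 11.4 kcal/mol at M06-2X/6-31G(d) and 13.0 kcal/mol at ωB97M-V/def2-TZVP. Against the geometry's own level, in electronic energy in the gas phase, the change from B3LYP-D3(BJ)/def2-SVP to B3LYP-D3(BJ)/def2-TZVP//B3LYP-D3(BJ)/def2-SVP raises the barrier, counted from the separated molecules, by 3.3 kcal/mol. With the other functional and its small basis, in electronic energy in the gas phase, the change from B3LYP-D3(BJ)/def2-SVP to M06-2X/6-31G(d)//B3LYP-D3(BJ)/def2-SVP raises the barrier, counted from the separated molecules, by 3.7 kcal/mol. With its big basis, in electronic energy in the gas phase, the change from B3LYP-D3(BJ)/def2-SVP to M06-2X/6-311+G(d,p)//B3LYP-D3(BJ)/def2-SVP raises the barrier, counted from the separated molecules, by 5.3 kcal/mol.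

One entry still to note is the treatment of the low modes, which for this saddle point yields a barrier of 27.4 kcal/mol in free energy (low modes after Grimme, 1 atm) above the separated molecules at ωB97M-V/def2-TZVP//B3LYP-D3(BJ)/def2-SVP in the gas phase.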